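What could the forecaster see, and what not? It saw the two drawn molecules, the list of bonds that change, and the question; it saw no energy, no length, no bond order. The reaction is `C[N:7](O)[CH:1]=[CH2:4].O=[C:6]=[NH:8]>>[CH:4]#[CH:1].C[N:7](O)[C:6](=O)[NH2:8]`, and partner A is `[NH:8]=[C:6]=O`, which bears C6 and N8, and partner B is `[CH2:4]=[CH:1][N:7](C)O`, which bears C1, H4, C4 and N7. As drawn, N7-C6 forms and N8-H4 forms, while H4-C4 breaks and N7-C1 breaks. The reacting atoms C6, N7, C1, C4, H4 and N8 make up a ring of six atoms at the transition state.

From these structures the forecaster reasoned that releasing the two-carbon alkyne would be the costly part. It reasoned that the new pi bond between C1 and C4 should repay its cost only once both leaving groups were largely gone. The forecaster thought the methyl and hydroxyl groups on N7 would help the bond to C6 along, but it thought that they could not make the alkyne-forming part cheap. The forecaster concluded that the transition state would be late. It expected N7-C1 to be stretched past a normal single bond, and it expected H4 to sit beyond the midpoint of its transfer to N8. A high barrier was expected to go with that.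

What has to be known first is where the atoms stand at the saddle point. Take the bond from nitrogen to the vinyl carbon: the path begins with N7-C1 measuring 1.38 Å at the reactant end of the path, and the optimised saddle point has N7-C1 measuring 1.87 Å at the transition state. On this length, the forecast of 1.95 Å for N7-C1 is 0.08 Å longer than the calculated value and counts as a hit. Where is the hydrogen? The same structure shows H4-C4 measuring 1.81 Å and N8-H4 measuring 1.08 Å. The forecast of 1.30 Å for N8-H4 is 0.22 Å longer than the calculated value.

Lengths alone do not tell how far each bond has changed, and for that a definition is needed: by bond order is meant the Wiberg bond order in the IAO basis, by charge the IAO charge, at B3LYP-D3(BJ)/def2-SVP. On that scale N8-H4 has covered 80% of the way to its product bond order at the transition state, and N7-C1 has covered 59% of the way to its product bond order. For the carbon-carbon bond the computed structure has C1-C4 with a bond order of 2.36. Over the whole set, the four forming and breaking bonds have made 75% of their change in bond order on average. As to the position of the saddle point, the blind forecast that the transition state would be late holds: this is a late transition state.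

How does the path run through this point? In the calculation the path runs in two stages through a single transition state, with no minimum between them, and along the path N7-C1 lags behind N7-C6.

What remains is the height, and an energy needs its convention: barriers are counted from the complex of the two partners; unless something else is named they are given in electronic energy, in the gas phase, at ωB97M-V/def2-TZVP//B3LYP-D3(BJ)/def2-SVP. How much does the answer depend on the functional? With the saddle point and the minima on both sides kept as optimised at B3LYP-D3(BJ)/def2-SVP, the barrier in electronic energy above the complex of the two partners in the gas phase comes to 50.2 kcal/mol at B3LYP-D3(BJ)/def2-SVP, 51.2 kcal/mol at M06-2X/def2-TZVP and 49.5 kcal/mol at ωB97M-V/def2-TZVP. For the climb, the blind forecast of 47.0 kcal/mol for the barrier in electronic energy above the complex of the two partners at ωB97M-V/def2-TZVP//B3LYP-D3(BJ)/def2-SVP in the gas phase lies 2.5 kcal/mol under the calculated value.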